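Drawn as `O=C1C[NH:7][CH2:4][NH:5][C:8]1=O>>[NH:5]=[CH2:4].O=C1C[NH:7][C:8]1=O`, the reaction has a carbonyl group on C8 and a methylene group, C4, between the two ring nitrogens N5 and N7. The bonds that change in this step: a carbon-nitrogen bond forms, two carbon-nitrogen bonds break and a carbon-nitrogen single bond becomes a double bond; the members of its class, steps that start from one molecule, drawn from a public data set and recomputed here, share this pattern. The sorting looks at the changing bonds and at which of them share an atom, at nothing beyond in the molecule; the members hold up to 10 non-hydrogen atoms.

The reactant is a six-membered ring of four carbon atoms and two nitrogen atoms. C8 is bonded to N5, to its carbonyl oxygen and to a second carbonyl carbon, which places N5 in an amide and the two carbonyl groups side by side in the ring. N5 and N7 each carry one hydrogen. C4 carries two hydrogens and is bonded to both nitrogens. N7 is an amine nitrogen: its other ring neighbour is a further methylene group, which joins it to the second carbonyl carbon. The new bond N7-C8 forms between that amine nitrogen and the carbonyl carbon of the amide. N5-C8, the amide bond of the reactant, breaks. C4-N7 breaks in the same step, and C4-N5 rises to a double bond. At the saddle point, C4, N5, C8 and N7 form a ring of four atoms. Two molecules result. One holds a new four-membered ring closed by N7-C8, with N7 now the amide nitrogen on the C8 carbonyl group. The other is methanimine, in which N5 bears one hydrogen and its double bond to C4.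

Measured from the minimum at the reactant end of the path, the two barriers share one level, B3LYP-D3(BJ)/def2-SVP in the gas phase, which also gave geometries and harmonic frequencies; in this class one molecule passes through the saddle point. At absolute zero the vibrations still hold energy, the zero-point energy; its change up to the saddle point corrects the electronic barrier. With zero-point energy the barrier of this step reads 72.1 kcal/mol, in electronic energy 75.8 kcal/mol: they differ by the correction, -3.7 kcal/mol. Counted over 156 of the class's steps, the correction has a median of -2.5 kcal/mol; the middle four fifths reach from -3.6 kcal/mol to -1.6 kcal/mol; the step told here lies under that range. The rule to carry over: electronic barrier less 2.5 kcal/mol gives the barrier with zero-point energy, within 1.1 kcal/mol for at least four in five counted steps. Applied here the rule yields 73.3 kcal/mol, the calculation 72.1 kcal/mol; that leaves 1.2 kcal/mol, which is outside the margin.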